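Let us start with the drawing, `COC(=O)[C:3](/[CH:8]=[CH:5]\[CH:1]=[CH2:4])=[O:2]>>COC(=O)[C:3]1=[CH:8][CH:5]=[CH:1][CH2:4][O:2]1`, and read off what sits on the reacting atoms. C3 is a ketone carbon: it carries O2 as its carbonyl oxygen, and it is bonded directly to the carbonyl carbon of the methyl ester group. So you have two carbonyl groups joined to each other at one end of the molecule. On its other side C3 holds a chain of four carbons: C8, C5, C1 and C4. What is in that chain? Two carbon-carbon double bonds joined by a single bond. C8, C5 and C1 each carry one hydrogen, and C4 is a methylene end. The double bond between C8 and C5 is drawn with C3 and C1 on the same side.

Now, what can O2 do with C4? Count along the path from one to the other: O2, C3, C8, C5, C1, C4 make six atoms. A bond between the two ends therefore closes a six-membered ring. You find that ring in the product `COC(=O)[C:3]1=[CH:8][CH:5]=[CH:1][CH2:4][O:2]1`, with one oxygen and five carbons, and with the ester group on C3, right next to the ring oxygen. C4 is still a methylene, now bonded to O2. Nothing leaves and nothing comes in, so reactant and product are isomers.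

Which bonds change along the way? C4-O2 is the new bond. C3-O2 drops to a single bond. C5-C8 drops to a single bond. C4-C1 drops to a single bond. C8-C3 rises to a double bond. C1-C5 rises to a double bond. You can check the count: three double bonds are drawn along the open chain, and two stand in the ring. The ester group keeps every bond as drawn.

How high is the barrier to this ring closure?

No structure was relaxed in a solvent: each number there rests on single points at the gas-phase geometries and is set against the gas phase; energies are electronic, at B3LYP-D3(BJ)/def2-SVP, the barrier counted from the minimum at the reactant end of the path; 0.5 kcal/mol or less counts as about the same. For the closure the calculation finds a barrier of 15.5 kcal/mol in the gas phase. In the conductor-like model acetonitrile lowers the barrier by 0.1 kcal/mol and toluene lowers it by 0.1 kcal/mol: both count as about the same as in the gas phase. In SMD acetonitrile lowers the barrier by 0.7 kcal/mol and toluene lowers it by 0.6 kcal/mol. For acetonitrile SMD leaves the barrier 0.6 kcal/mol below the conductor-like model's, the larger of the two gaps between the models. Charges are IAO charges. The labelled atoms are the ketone oxygen O2, its carbon C3 and the chain carbons C8, C5, C1 and C4, and at them C4-O2 forms, C1-C5 rises to a double bond, C8-C3 rises to a double bond, C4-C1 drops to a single bond, C5-C8 drops to a single bond and C3-O2 drops to a single bond. Signs aside, the labelled atoms bear about as much charge at the transition state as at the reactant end of the path. Of every 100 steps computed alike whose labelled atoms bear about as much charge, signs aside, at the transition state, acetonitrile in the conductor-like model lowers the barrier in 51, leaves it about the same in 33 and raises it in 16: this step is one of the 33 with about the same barrier; in SMD acetonitrile lowers this step's barrier.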